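`CC(C)(C)[N:8]=[N+:1]=[N-:4].C/[CH:5]=[CH:6]/C=O`

Two bonds have to be made: N8-C5 forms and N4-C6 forms. Nothing is broken outright. The partners are the azide `CC(C)(C)[N:8]=[N+:1]=[N-:4]` and the unsaturated aldehyde `C/[CH:5]=[CH:6]/C=O`, and the whole change is `CC(C)(C)[N:8]=[N+:1]=[N-:4].C/[CH:5]=[CH:6]/C=O>>CC(C)(C)[N:8]1[N:1]=[N:4][C@H:6](C=O)[C@H:5]1C`.

What can be read off the drawings? In the azide, N8 bears the tert-butyl group, N1 is the central nitrogen with the positive formal charge, and N4 is the terminal nitrogen with the negative one. In the aldehyde, C5 bears the methyl group and C6 bears the formyl group. N8 goes to the methyl-bearing carbon, N4 to the formyl-bearing carbon.

What becomes of the bonds in between? N8-N1 drops to a single bond, and C5-C6 drops to a single bond. The product `C[C@@H]1[C@@H](C=O)N=NN1C(C)(C)C` is a five-membered ring made of three nitrogens and two carbons, and the formal charges of the azide are gone in it.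

Which atoms take part at the saddle point? N8, N1, N4, C6 and C5 form a ring of five atoms there, and the calculation has the formyl group turned s-cis to the C5-C6 double bond.

Three things remain open. How long are the two new bonds at a point on the way up, and what has been paid in energy there? How high is the top, and where does it lie? Where do the two bonds stand when the changes are almost over?

Conventions come in here, ahead of any number. For the energies, the level is B3LYP-D3(BJ)/def2-SVP in the gas phase and the energies are given in electronic energy, unless something else is named; a barrier is counted from the complex of the two partners. For the bonds, by bond order is meant the Wiberg bond order in the IAO basis.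

The place to look on the reactant side of the path is the pair of gaps, between N8 and C5 and between N4 and C6. In the calculation, 23% into the stretch of the path in which the bonds change, the electronic energy at B3LYP-D3(BJ)/def2-SVP in the gas phase stands at 12.7 kcal/mol above the complex of the two partners; N8-C5 is 2.24 Å long (bond order 0.19), N4-C6 is 2.48 Å long (0.11).

How high is the top? The path's own summit amounts to a 16.8 kcal/mol barrier in electronic energy above the complex of the two partners at B3LYP-D3(BJ)/def2-SVP in the gas phase. On the same geometries, a second level yields a 19.9 kcal/mol barrier in electronic energy above the complex of the two partners at ωB97M-V/def2-TZVP//B3LYP-D3(BJ)/def2-SVP in the gas phase.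

Where on the path is that summit? According to the computed path, the transition state lies at 46% of the stretch of the path in which the bonds change. As a verdict on its position, judged by how far the bond changes have come, the transition state is early.

How far along is each of the two bonds when it has made the middle of its change? For the bond at the methyl-bearing carbon, N8-C5 is half changed at 50% of the stretch of the path in which the bonds change. For the bond at the formyl-bearing carbon, N4-C6 is half changed at 60% of that stretch.

Does the path pause anywhere between the two ends? On this point, the path has a single stage.

What is left to look at is the product end, where the same two distances can be held against the ring as drawn. There, 99% into the stretch of the path in which the bonds change, the electronic energy at B3LYP-D3(BJ)/def2-SVP in the gas phase stands at 10.1 kcal/mol below the complex of the two partners; N8-C5 is 1.52 Å long (bond order 0.92), N4-C6 is 1.61 Å long (0.89).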